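Let us begin with what the forecaster could see: the drawn structures, the bonds that change and what was asked. It could see no number from the calculation. On the board we draw `c1c(F)ccc(c1)[C@H]1CC(=NN1)c1c(=O)oc2c(cccc2)[c:9]1[O-:7].c1(ccc(F)cc1)[CH2:2][Br:3]>>o1c(=O)c(C2C[C@@H](NN=2)c2ccc(cc2)F)[c:9](c2ccccc12)[O:7][CH2:2]c1ccc(F)cc1.[Br-:3]`. On the left stand the substrate, with a formal negative charge on O7, and the fluorobenzyl bromide, with Br3 on C2. In the substrate, O7 is bonded to C9. On the right, O7 is bonded to C2, and bromide stands alone as an anion. O7-C2 forms and C2-Br3 breaks.

The change drawn is a displacement of halide from an alkyl halide by an aryloxide.

Now we retell the forecast. The forecaster expected O7 to be a weak nucleophile for an oxyanion, with its charge spread over the neighbouring ring system. The forecaster reasoned that bromide should be a good leaving group and that the benzylic carbon should help. The forecaster judged that an anion and a neutral polar molecule should fall into an attractive well. The forecaster concluded that the electronic energy of the transition state would lie near that of the separated reactants. It argued that the entropy of bringing two molecules together would supply the free energy barrier. The forecaster expected a stabilised nucleophile to give a somewhat late transition state with C2-Br3 clearly stretched. It pictured a loose benzylic transition state with cationic character at C2 and with O7-C2 long.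

Now we take up the calculation. Behind both energies and geometries stands the neural network potential OrbMol v2. Values are gas-phase free energy (Grimme's treatment of low modes, 298 K, 1 atm), measured from the separate molecules, save where noted.

On the right of the board we write a reaction energy that comes to 13.9 kcal/mol between the isolated, relaxed molecules of the two sides. How large is the barrier? The calculation arrives at a barrier that comes to 19.4 kcal/mol. The blind guess of 14.0 kcal/mol for the barrier ended up 5.4 kcal/mol too low. The path was traced from a single initial conformer.

We turn to the saddle point itself. The charges and the Wiberg bond orders are from GFN2-xTB. How far have the bonds come there? At the saddle point we write a bond order of 0.36 for O7-C2 in the transition structure and a bond order of 0.41 for C2-Br3, beside a bond order of 1.36 for C9-O7. And what of the charge on the two partners? The substrate has given up charge at the transition state, and the fluorobenzyl bromide has taken up charge at the saddle point.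

Then we turn to the lengths of the two bonds drawn as changing. The fluorobenzyl bromide has C2-Br3 measuring 1.98 Å at the reactant end, and the saddle point has C2-Br3 measuring 2.58 Å in the transition structure. The forecast of 2.42 Å for C2-Br3 turned out 0.16 Å too short. For the bond between O7 and C2, the product has O7-C2 measuring 1.46 Å at the product end of the path, and the saddle point has an O7-C2 distance of 1.95 Å at the saddle. The forecast of 2.00 Å for O7-C2 was 0.05 Å too long. The potential was built to copy ωB97M-V in def2-TZVPD. In a polar solvent, which stabilises the halide ion, such an alkylation as a rule runs downhill; the uphill reaction energy holds for the gas phase.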